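How high is the barrier of this step? Let us turn to the drawing before we touch any energy.

`O=c1[nH]ncc([NH:2]/N=C/c2ccc(O)c([N+](=O)[O-])c2)[c:3]1[Br:4].[Cu:6]<-1([N:1]2CCCC2=[O:5])<-[n]2ccccc2-c2[n]1cccc2>>[Cu:6]<-1([c:3]2c(=O)[nH]ncc2[NH:2]/N=C/c2cc([N+]([O-])=O)c(cc2)O)(<-[n]2c(cccc2)-c2[n]1cccc2)([N:1]1C(=[O:5])CCC1)[Br:4]`

OrbMol v2 (a neural network potential) provided the energies and coordinates. Take the organic partner first. It is a six-membered ring with a pair of bonded nitrogens and a ring carbonyl, and C3, beside that carbonyl, carries Br4. The next ring carbon bears a nitrogen with H2 on it, and from this nitrogen runs a hydrazone arm that ends in a phenyl ring with hydroxy and nitro groups.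

Now the metal partner. At the start Cu6 carries bipyridine and a deprotonated pyrrolidinone. The pyrrolidinone sits on the metal through N1, and O5 is its carbonyl oxygen. Bipyridine sits on the metal through both of its ring nitrogens.

What happens here is the cleavage of an aryl-halogen bond at a neutral copper complex, an oxidative addition. By the drawing, Cu6-C3 and Cu6-Br4 form, and C3-Br4 breaks. In the product form Cu6 carries the ring carbon C3, Br4, N1 and bipyridine together.

The drawing leaves some questions open. Do the partners begin as separate molecules? Which spin state was taken? How far does C3-Br4 stretch on the way, and when does Cu6 take hold of each atom? How do the angles at Cu6 move? Does H2 stay near O5 throughout?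

Take them in turn. The two molecules lie together as a single complex at the start. All three points were computed as singlets.

Now for the shape at each point. C3-Br4 is 1.87 Å in the reactant form, 2.29 Å at the saddle point and 2.90 Å in the product form. At the saddle point Cu6-C3 is 2.04 Å, in the product form 1.90 Å. Cu6-Br4 is 2.34 Å in the transition structure and 2.30 Å in the product form. Cu6-N1 is 2.01 Å at the saddle point and 1.89 Å in the product form. The angle C3-Cu6-Br4 goes from 63° in the transition structure to 87° in the product form. The angle N1-Cu6-C3 is 100° at the saddle point and 85° in the product form. The distance H2···O5 is 1.9 Å in the reactant form, 1.9 Å at the saddle point and 1.8 Å in the product form.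

That leaves the energies. OrbMol v2 aims to copy ωB97M-V/def2-TZVPD; a small network taught at this level on similar steps corrected the electronic energies. The electronic energies hold no zero-point energy. The measure is gas-phase electronic energy, from the starting form. The answer to the student is a 29.6 kcal/mol barrier. The start is one located arrangement of the partners, in one conformer, which need not be the lowest. At the start the aryl halide lies beside the complex and is not bound to Cu6, so the barrier holds its whole approach. The step ends 20.9 kcal/mol above its start. This is one step of the cycle, from a complex taken as already formed. Copper holds one nitrogen of the chelating ligand only loosely at the end of this step.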